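`CC(C)C[SiH2:1][CH2:5]/[CH:9]=[CH:2]/C`

An isobutyl group and two hydrogens sit on the silicon atom Si1 in the reaction drawn as `CC(C)C[SiH2:1][CH2:5]/[CH:9]=[CH:2]/C>>CC(C)C[SiH2:1][C@H:2](C)[CH:9]=[CH2:5]`. The step drawn here, read from left to right, is a 1,3-silyl shift of an allylsilane. The fourth bond at Si1 runs to C5, a methylene carbon that carries two hydrogens. Next to C5 stands C9, which carries one hydrogen and is joined by a double bond to C2. The other end of the chain, C2, carries one hydrogen and a methyl group. The double bond is drawn trans, with C5 and that methyl group on opposite sides. The three carbons C5, C9 and C2 make up the allyl unit, whose two ends differ as drawn: C5 has no carbon substituent beyond C9, and C2 has the methyl group. The reactant holds no ring, and neither does the product; no formal charge appears on either side, and the two species are isomers. Four bonds change between them. The Si1-C5 bond breaks and the Si1-C2 bond forms, at opposite ends of the allyl unit. C5-C9 rises to a double bond, and C9-C2 drops to a single bond. The isobutyl group and the two hydrogens on silicon take part in none of these changes. New in the product `[CH2:5]=[CH:9][C@@H:2](C)[SiH2:1]CC(C)C` are the Si1-C2 bond and a terminal double bond: C5 now ends the chain as a methylene carbon with no bond to silicon, and C2 bears silicon, methyl, hydrogen and C9, four different groups, with its configuration drawn as a defined stereocentre. The reactant has no such centre. Electronic energies in the gas phase, barriers from the reactant at its lowest located minimum; both levels on geometries from B3LYP-D3(BJ)/def2-SVP. From B3LYP-D3(BJ)/def2-SVP to ωB97M-V/def2-TZVP this step's barrier goes from 51.8 kcal/mol to 49.9 kcal/mol: by -1.9 kcal/mol. Its class, 135 steps computed alike, has a median of -1.4 kcal/mol for that change, with eight of ten from -2.7 kcal/mol to 0.0 kcal/mol: this step lies inside that span. The barrier at B3LYP-D3(BJ)/def2-SVP with the class's median added came within 1.4 kcal/mol of the barrier at ωB97M-V/def2-TZVP in eight of ten or more of these steps: allow for as much on a next step of the class. This step's own sum, 50.4 kcal/mol, misses its barrier at ωB97M-V/def2-TZVP by 0.5 kcal/mol: within the allowance; with nothing added the two barriers lie 1.9 kcal/mol apart; this step is one of the 135 steps counted.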